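Fluorine and a formyl group stand on adjacent carbons of the four-membered ring in `O=C[C:8]1=[CH:3][C:2](=O)[C@@H:5]1F>>O=C/[C:8]([CH:3]=[C:2]=O)=[CH:5]\F`. The step drawn here, read from left to right, is an electrocyclic ring opening of a cyclobutenone to a vinylketene. In the reactant, C5 carries the fluorine and one hydrogen and is bonded to the carbonyl carbon C2 and to C8, which bears the formyl group. C8 is doubly bonded to C3, a carbon with one hydrogen, and C3 is joined to C2. The step breaks C2-C5. C2-C3 rises to a double bond, and C2 then has double bonds to C3 and to its oxygen. C3-C8 drops to a single bond. C8-C5 rises to a double bond, drawn with the fluorine on C5 cis to the formyl group on C8. Barriers are told in electronic energy, at B3LYP-D3(BJ)/def2-SVP; a solvent model enters by single points alone, on the geometries optimised in the gas phase; every barrier is taken from the reactant at its lowest located minimum. For this step a barrier of 20.4 kcal/mol in the gas phase stands beside one of 21.6 kcal/mol in a conductor-like polarizable continuum model of toluene: a change of +1.2 kcal/mol. Taking the 919 counted steps of the class together, the barrier shifts by a median of +0.8 kcal/mol, in eight of ten steps by +0.3 kcal/mol to +1.1 kcal/mol; this step, itself counted, lies above that span. When a further step of the class is taken up, add 0.8 kcal/mol to its barrier in the gas phase to estimate the one in the conductor-like model of toluene; the margin that goes with the estimate is 0.5 kcal/mol, the span's greatest distance from the median; the margin speaks of the shift alone and leaves open whether the continuum model is right; with 0.5 kcal/mol of margin on 0.8 kcal/mol, eight cases of ten share the sign of the shift, while its size runs from +0.3 kcal/mol to +1.1 kcal/mol. This step's barrier by the rule is 20.4 kcal/mol plus 0.8 kcal/mol, which is 21.2 kcal/mol, beside 21.6 kcal/mol computed in the conductor-like model of toluene; the gap, 0.4 kcal/mol, lies inside the margin; without the 0.8 kcal/mol of the rule the gap is 1.2 kcal/mol; the margin goes by the span's longer side, so a step past the end that lies nearer the median may still be inside it.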